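What happens between the two sides of this step, atom by atom?

Let us begin with the groups on the reacting atoms, as drawn in `C=C/[CH:6]=[N+:2](/C)[O-:3].CS(=O)(=O)[C:7]#[N:9]>>C=C[C@H:6]1[N:2](C)[O:3][C:7](S(C)(=O)=O)=[N:9]1`. The step drawn here, read from left to right, is a 1,3-dipolar cycloaddition of a nitrone to a cyano group.

In the nitrone, C6 carries a vinyl group, and N2 carries a methyl group. C6 is joined to N2 by a double bond. N2 bears a formal positive charge and O3 a formal negative one. In the other molecule, the cyano carbon C7 carries a methylsulfonyl group, attached through its sulfur, and N9 is the terminal atom of the N9-C7 triple bond.

On the product side the two molecules have become one. Two new bonds stand there: C6-N9 forms, and O3-C7 forms. C6 and O3 are the two ends of the nitrone's chain of three atoms, and C7 and N9 are the two atoms of the cyano group, so a five-membered ring closes, running C6, N2, O3, C7, N9. C6-N2 drops to a single bond, and N9-C7 is drawn as a double bond where the triple bond stood. The product has no formal charges. C6 is a stereocentre in the product, drawn in one configuration.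

Throughout this class two molecules become one; each reaction energy is the difference between the separate, relaxed molecules of the two sides: what the product side has, less what the reactant side has; the geometries, the harmonic frequencies and the energies all come from one level, B3LYP-D3(BJ)/def2-SVP in the gas phase. This step's reaction energy is -26.8 kcal/mol in electronic energy and -23.5 kcal/mol with zero-point energy: a correction of +3.3 kcal/mol. Zero-point energy is what vibrations hold even at absolute zero; two molecules end as one, so free motion has turned into further vibrations, and the product side holds more zero-point energy. Taking every class together, over 22,029 computed steps in which two molecules become one, none larger than 28 non-hydrogen atoms, +4.5 kcal/mol is the median correction, and from +3.4 kcal/mol to +5.6 kcal/mol lie four in five; where no class is known, add 4.5 kcal/mol to the electronic reaction energy and keep a margin of 1.1 kcal/mol. That margin comes from the classes counted, most of them cycloadditions, and holds less often outside them. Counting this class alone, 67 steps give a median correction of +3.6 kcal/mol, four in five between +3.3 kcal/mol and +3.8 kcal/mol; this step's own correction lies at the lower end of that range. On a further step of the class the estimate of the reaction energy with zero-point energy is its electronic reaction energy plus 3.6 kcal/mol, give or take 0.3 kcal/mol, that range's farthest reach from its median; both margins are on the correction between the two kinds of energy, neither on the level's own error. Worked on this step, the rule by the count of molecules gives -22.3 kcal/mol; computed: -23.5 kcal/mol; 1.2 kcal/mol apart, outside the count's margin of 1.1 kcal/mol. With the class's median instead, -26.8 kcal/mol plus 3.6 kcal/mol makes -23.2 kcal/mol, 0.3 kcal/mol away from the computed -23.5 kcal/mol, inside the class's margin of 0.3 kcal/mol; here the class's rule comes nearer.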